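`CN1N[C:4](=O)[O:7][CH:3]=[CH:8]1`

The bond to make is C4-C8 and the bond to break is C4-O7, in the reaction `CN1N[C:4](=O)[O:7][CH:3]=[CH:8]1>>CN1N[C:4](=O)[CH:8]1[CH:3]=[O:7]`. Sorted by what happens to the bonds, this step stands with steps that start from one molecule, from a public data set, recomputed at one level, in which likewise a carbon-carbon bond forms, a carbon-oxygen bond breaks, a carbon-oxygen single bond becomes a double bond and a carbon-carbon double bond becomes a single bond. For the class it counts which bonds change and which of them share an atom, nothing else in the molecule; no member has more than 10 non-hydrogen atoms. The reactant `CN1[CH:8]=[CH:3][O:7][C:4](=O)N1` is a cyclic carbamate: one six-membered ring that holds two adjacent nitrogens, a carbonyl group, a ring oxygen and a carbon-carbon double bond. C4 is the carbonyl carbon, and it carries the oxygen outside the ring, the ring nitrogen that bears hydrogen, and the ring oxygen O7. O7 links C4 to C3. C3 and C8 are the two carbons of the double bond, each with one hydrogen, and C8 is attached to the ring nitrogen that bears the methyl group. In this step C4-C8 forms and C4-O7 breaks, which leaves O7 bonded to C3 alone. C3-O7 rises to a double bond, and C3-C8 drops to a single bond. At the saddle point the reacting atoms C3, C4, O7 and C8 form a ring of four atoms. The product `CN1N[C:4](=O)[CH:8]1[CH:3]=[O:7]` has a new four-membered ring, made of the two nitrogens, C4 and C8. C4 is now the carbonyl carbon of a ring amide, and C8 bears a formyl group, made of C3, its hydrogen and O7. The two barriers are taken from the minimum at the reactant end of the path; one level serves throughout, B3LYP-D3(BJ)/def2-SVP in the gas phase, for geometries and harmonic frequencies too; in this class one molecule passes through the saddle point. Zero-point energy is what a molecule's vibrations keep at absolute zero; a barrier takes in its change from starting point to saddle point. The electronic barrier of this step, 63.8 kcal/mol, becomes 61.1 kcal/mol with zero-point energy: the correction amounts to -2.7 kcal/mol. 79 steps counted for the class: a median correction of -2.3 kcal/mol, four in five between -3.1 kcal/mol and -1.4 kcal/mol; this step's correction lies inside that range. A margin of 0.9 kcal/mol around the electronic barrier less 2.3 kcal/mol took in at least four in five of these steps: keep it for a further step. Here: 63.8 kcal/mol less 2.3 kcal/mol leaves 61.5 kcal/mol, against 61.1 kcal/mol computed: 0.4 kcal/mol apart, inside the margin.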